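Two bonds have to be made and none has to be broken in `C/[N+:8]([O-:9])=[CH:3]/c1ccc(Cl)cc1.CC(=O)[C:1]#[CH:6]>>CC(=O)[C:1]1=[CH:6][O:9][N:8](C)[C@@H:3]1c1ccc(Cl)cc1`: C3-C1 forms between the carbon end of the nitrone and the substituted carbon of the alkyne, and O9-C6 forms between the nitrone oxygen and the terminal carbon of the alkyne. In the nitrone, N8 carries the formal positive charge, a methyl group and O9, which bears the formal negative charge, and N8 is joined to C3 by a double bond. C3 bears one hydrogen and a phenyl ring with chlorine at the para position. The alkyne is a methyl ketone whose carbonyl carbon is attached to C1, so an acetyl group sits directly on C1, and C6 bears one hydrogen. As the new bonds form, C3-N8 drops to a single bond and C1-C6 drops to a double bond. The product contains a new five-membered ring made of C1, C6, O9, N8 and C3, with the remaining double bond between C1 and C6. Neither N8 nor O9 carries a formal charge in it, and C3, now bonded to C1, is drawn as a stereocentre. A card (a summary in numbers, counted over reactions of one class) of this reaction's class rests on 43 reactions that we have computed ourselves; each is, as drawn, a 1,3-dipolar cycloaddition of a nitrone to an alkyne; all of them pair a nitrone with a terminal alkyne; where a reaction has more than one path, the card counts the one that bonds the substituted carbon of the alkyne to the carbon end of the dipole. The card's members are told apart by the group on the nitrone's carbon and the group on the triple bond; no other drawn feature differs among them. Electronic energies throughout, at ωB97M-V/def2-TZVP//B3LYP-D3(BJ)/def2-SVP in the gas phase; barriers are measured from the separated molecules. The card's barriers: median 9.8 kcal/mol; eight in ten from 7.8 kcal/mol to 16.5 kcal/mol. The card's test on itself: each member is left out in turn and given the median of the others; the mean absolute error is 2.6 kcal/mol, and 53% of the estimates lie within two kcal/mol. The other members' median gives this reaction 9.9 kcal/mol. For this reaction the calculation gives a barrier of 8.2 kcal/mol. The range of eight in ten of the card's barriers has this one inside it. The estimate is 1.7 kcal/mol too high; this miss is smaller than the card's mean error, 2.6 kcal/mol. At the saddle point, for C3-C1 eight of ten of the card's reactions have 2.22 Å to 2.32 Å, the card estimates 2.25 Å, and the calculation gives 2.33 Å; for O9-C6 eight of ten of the card's reactions have 1.95 Å to 2.09 Å, the card estimates 2.02 Å, and the calculation gives 1.88 Å.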